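`[H]/N=[C:6](/C)[C:9](C)(C)[NH:2][CH3:1]`

Two methyl groups and the amine nitrogen N2 sit on the quaternary carbon C9 of the reactant, and right next to C9 stands the imine carbon C6, which carries a methyl group of its own and a double bond to a nitrogen with one hydrogen. The step as drawn is `[H]/N=[C:6](/C)[C:9](C)(C)[NH:2][CH3:1]>>C[C-:9](C)[NH+:2]=[CH2:1].[H]/N=[CH:6]/C`. The steps classed with this one are steps that start from one molecule, taken from two public data sets and computed anew; they share one pattern of bonds with it: a carbon-hydrogen bond forms, a carbon-carbon bond breaks, a carbon-hydrogen bond breaks and a carbon-nitrogen single bond becomes a double bond. In the steps of one class the same bonds change and the same ones share an atom; the members have at most 10 non-hydrogen atoms.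

The reactant is a single open-chain molecule, an amine and an imine in one skeleton. N2 carries one hydrogen and links C9 to C1, the carbon of a methyl group, and H1 is one of the three hydrogens on that carbon. C1 and C6 are separated by two atoms in the chain, N2 and C9. The C1-H1 bond breaks and the C6-H1 bond forms, so H1 passes from carbon to carbon. The C9-C6 bond breaks as well, so the one molecule comes apart into two. One fragment is an imine in which C6 bears the former H1 where C9 stood. The other is drawn with a formal minus charge on C9, a formal plus charge on N2 and a double bond from that nitrogen to C1, which is left as a methylene end.

The two barriers told here count from the minimum at the reactant end of the path; in this class one molecule passes through the saddle point; all at B3LYP-D3(BJ)/def2-SVP, geometries and harmonic frequencies too, as an ideal gas at 298.15 K and 1 atm. A free energy of activation holds more than the electronic barrier: the changes in zero-point energy and thermal enthalpy, and the entropy change times minus the temperature. -4.7 kcal/mol: that is the correction of this step, whose barrier is 64.4 kcal/mol in electronic energy and 59.7 kcal/mol in free energy. By itself the entropy term is -0.4 kcal/mol: on one molecule's way to the saddle point, translation and nearly all rotation stay as they were. 69 of this class's steps give a median correction of -6.3 kcal/mol; their middle four fifths span -7.3 kcal/mol to -4.1 kcal/mol; the step told here lies inside that range. The rule to carry over: electronic barrier less 6.3 kcal/mol gives the barrier in free energy, within 2.2 kcal/mol for at least four in five counted steps. What the median correction gives here, 58.1 kcal/mol, misses the computed 59.7 kcal/mol by 1.6 kcal/mol: inside the margin. B3LYP-D3(BJ)/def2-SVP puts this step's electronic barrier too low: on the same geometries ωB97M-V/def2-TZVP gives 73.3 kcal/mol.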